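`COC(=O)[C:1]#[N+:4][N-:3]C.C[C:8]#[CH:2]`

Two bonds have to be made, C1-C2 and N3-C8, and the triple bonds C1-N4 and C2-C8 have to become double bonds in the reaction `COC(=O)[C:1]#[N+:4][N-:3]C.C[C:8]#[CH:2]>>COC(=O)[c:1]1[n:4][n:3](C)[c:8](C)[cH:2]1`. The step drawn here, read from left to right, is a 1,3-dipolar cycloaddition of a nitrile imine to an alkyne. The nitrile imine `C[N-:3][N+:4]#[C:1]C(=O)OC` is an open chain built around three atoms: C1, N4 and N3. C1 carries a methyl ester group and is joined to N4 by the triple bond. N4 bears a formal positive charge and is singly bonded to N3. N3 bears a formal negative charge and a methyl group. The ends of this three-atom unit are C1 and N3, and these are the two atoms that take up new bonds. The alkyne `[CH:2]#[C:8]C` is propyne. Its triple bond runs between C2 and C8. C2 is the terminal carbon and carries a hydrogen, while C8 carries a methyl group. The pairing as drawn is C1 with C2 and N3 with C8: the ester-bearing end of the nitrile imine meets the hydrogen-bearing end of the alkyne, and the methyl-bearing nitrogen meets the methyl-bearing carbon. Nothing leaves in this step, and no bond is broken outright. At the saddle point the reacting atoms form a ring of five atoms. The product `COC(=O)[c:1]1[cH:2][c:8](C)[n:3](C)[n:4]1` has a new five-membered ring of two nitrogens and three carbons, closed by C1-C2 and N3-C8. Its formal charges are gone and N4 bears no substituent, while C1 carries the ester group, N3 and C8 a methyl group each, and C2 its hydrogen. Gas phase, electronic energies, barriers from the separated molecules; the geometries come from B3LYP-D3(BJ)/def2-SVP. The barrier of this step: 3.7 kcal/mol at B3LYP-D3(BJ)/def2-SVP; 7.1 kcal/mol at B3LYP-D3(BJ)/def2-TZVP; the move, +3.4 kcal/mol. Of its class 103 steps are computed alike: for them that move has a median of +2.5 kcal/mol, and eight of ten lie between +2.0 kcal/mol and +3.6 kcal/mol: this step lies inside that span. Add the class's median to a barrier at B3LYP-D3(BJ)/def2-SVP: in eight of ten or more of these steps the sum lay within 1.1 kcal/mol of the barrier at B3LYP-D3(BJ)/def2-TZVP; on a next step of the class allow for as much. For this step the sum is 6.2 kcal/mol and the barrier at B3LYP-D3(BJ)/def2-TZVP 7.1 kcal/mol: 0.9 kcal/mol apart, within the allowance.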